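Start with the groups on the reacting atoms in the reaction as drawn: `CC[C:1](=O)[O:3]/[C:9](C)=[N:6]/C>>CC[C:1](=O)[N:6](C)[C:9](C)=[O:3]`. The step drawn here, read from left to right, is a Mumm rearrangement.

C1 is a carbonyl carbon: it bears an ethyl group, a double bond to its own oxygen and a single bond to O3. O3 is the bridge of the reactant, an oxygen bonded to two carbons, C1 on one side and C9 on the other. And what sits at C9? A methyl group, O3, and a double bond to N6. N6 carries a methyl group and nothing else beyond C9, a nitrogen bonded to two carbons. Read as a whole, the reactant is an open-chain isoimide: a propanoyl group attached through oxygen to the carbon of an imine-type unit. Neither side of the arrow holds a ring, and both sides have the same atoms, so one molecule reorganises itself, with no partner and nothing lost.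

Which bonds change? N6-C1 forms and O3-C1 breaks: the propanoyl group passes from O3 to N6. C9-O3 rises to a double bond, and C9-N6 drops to a single bond. The ethyl group on C1 and the methyl groups on C9 and N6 stay where they are drawn.

What is new in the product? N6 now bears three carbons: its methyl carbon, C1 and C9. The product is an imide, with a propanoyl group and an acetyl group on one nitrogen. O3 is now the carbonyl oxygen of C9.

Geometries from B3LYP-D3(BJ)/def2-SVP; on them electronic energies in the gas phase, barriers from the reactant at its lowest located minimum. Between B3LYP-D3(BJ)/def2-SVP and ωB97M-V/def2-TZVP this step's barrier moves by +1.5 kcal/mol: from 18.3 kcal/mol to 19.8 kcal/mol. In its class, 110 steps computed alike, the same change comes to +1.9 kcal/mol in the median and to between +0.8 kcal/mol and +2.7 kcal/mol in eight of ten: this step lies inside that span. What to allow for on a next step of this class computed alike: 1.1 kcal/mol around the barrier at B3LYP-D3(BJ)/def2-SVP with the class's median added, as in eight of ten or more of these steps. For this step the sum is 20.2 kcal/mol and the barrier at ωB97M-V/def2-TZVP 19.8 kcal/mol: 0.4 kcal/mol apart, within the allowance; without the median added the miss is 1.5 kcal/mol; this step is itself among the 110 steps counted.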